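Start with what sits at the reacting atoms in the drawing: `CC(=O)[N-:5][N+:4](C)=[CH2:8].CS[C:9]#[C:2]C>>CS[C:9]1=[C:2](C)[N:5](C(C)=O)[N:4](C)[CH2:8]1`. As drawn, from left to right, this step is a 1,3-dipolar cycloaddition of an azomethine imine to an alkyne. The left-hand molecule `[CH2:8]=[N+:4](C)[N-:5]C(C)=O` has a chain of two nitrogens and one carbon at its reacting end. N5 carries the formal negative charge and an acetyl group. N4 carries the formal positive charge and a methyl group, and it is double-bonded to C8, a methylene end with two hydrogens. Its partner `C[C:2]#[C:9]SC` is an open-chain alkyne with a triple bond between C9 and C2. C9 bears a methylthio group, attached through sulfur, and C2 bears a methyl group. On the right stands one neutral molecule, `CS[C:9]1=[C:2](C)[N:5](C(C)=O)[N:4](C)[CH2:8]1`, which contains a five-membered ring. Two bonds are new on this side: C8-C9 joins the methylene carbon to the sulfur-bearing alkyne carbon, and N5-C2 joins the acetyl-bearing nitrogen to the methyl-bearing alkyne carbon. No connection between atoms is lost outright. C8-N4 drops to a single bond, and C9-C2, triple on the left, is the ring's double bond on the right. One set of geometries, optimised at B3LYP-D3(BJ)/def2-SVP, serves both levels; reaction energies are differences between the separate, relaxed molecules of the two sides; the energies are electronic, in the gas phase. This step's reaction energy is -64.2 kcal/mol at B3LYP-D3(BJ)/def2-SVP and -63.0 kcal/mol at ωB97M-V/def2-TZVP: the reaction energy shifts by +1.2 kcal/mol. Among the 137 steps counted for this class, shifts run from +0.7 kcal/mol to +2.8 kcal/mol in eight cases of ten, with a median of +1.7 kcal/mol; this step is among those counted and lies inside that span. With a further step of this class in hand, the reaction energy at ωB97M-V/def2-TZVP is estimated as the one at B3LYP-D3(BJ)/def2-SVP plus 1.7 kcal/mol, give or take 1.1 kcal/mol, that span's farthest reach from its median; it is the shift's spread that the margin measures: how near either level comes to the true value is another matter. For this step the rule yields -64.2 kcal/mol plus 1.7 kcal/mol, that is -62.5 kcal/mol, against -63.0 kcal/mol at ωB97M-V/def2-TZVP, a gap of 0.5 kcal/mol, inside the margin.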